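Let us put the reactant on the board, `N[C:7]1=N[C:1](O)=[C:8](O)C[NH:3]1`, and read what sits on the reacting atoms. It is a ring of six atoms. C7 bears an amino group outside the ring, has a double bond to the unlabelled ring nitrogen, and is bonded to N3. That unlabelled nitrogen is bonded to C1. C1 and C8 each bear a hydroxyl group and share a double bond. A methylene group joins C8 to N3, which has one hydrogen.

Now the product beside it, `N[C:7]1=N[C:1]1(O)[C:8]1(O)C[NH:3]1`. Here we count two rings of three atoms each. One holds C7, the unlabelled nitrogen and C1; the other holds C8, the methylene carbon and N3. So C1-C7 forms, N3-C8 forms, and N3-C7 breaks. The link between the two small rings is C1-C8, which drops to a single bond. The four reacting atoms C1, C7, N3 and C8 make a ring of four at the saddle point.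

What would one say from the drawings alone? A forecaster reasoned that both small rings cost energy and that the product gives up the delocalisation around C7 and around the two hydroxyl-bearing carbons. It reasoned that the product should therefore lie high and that the transition state should come late and high. The forecaster thought the bond from N3 to C7 is delocalised, so that breaking it should cost extra. It argued that C1 and C8 should be poor acceptors for a migrating nitrogen. With three bonds changing at once, the forecaster expected a barrier above that of a simple pericyclic shift. For the geometry, the forecaster pictured N3-C7 as largely gone and N3-C8 as still developing, and it expected N3-C7 to be the further along of the two.

We turn to the saddle point and ask how long the three bonds are. The calculation gives 1.51 Å for C1-C7 and 2.19 Å for N3-C8 and 2.28 Å for N3-C7 at the transition state. On the forming bond to nitrogen: the forecast of 2.05 Å for N3-C8 came out 0.14 Å too short, which counts as a hit. On the breaking bond: the forecast of 2.15 Å for N3-C7 came out 0.13 Å too short, which counts as a hit.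

How far has each bond come? A word on definitions: bond orders are Wiberg bond orders in the IAO basis and charges are IAO charges, at B3LYP-D3(BJ)/def2-SVP on the data set's geometries. For the carbon-carbon closure the calculation gives a bond order of 0.78 for C1-C7 at the transition state, and C1-C7 stands at 81% of its change in bond order. For the two bonds at nitrogen: N3-C7 stands at 81% of its change in bond order, and N3-C8 stands at 22% of its change in bond order. On these two bonds of N3: the blind forecast that N3-C7 would be further along than N3-C8 at the transition state holds: at the transition state, N3-C8 is less advanced than N3-C7. The link between the rings shows a bond order of 1.15 for C1-C8 at the transition state. Where does that leave nitrogen, which sits between two carbons at the saddle point? The calculation puts -0.70 e on N3, with 0.30 e on C7 and 0.35 e on C8. On the saddle point as a whole: the transition state is late.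

Only now do we ask about heights. The convention: barriers are counted from the reactant as the data set optimised it on its own; unless something else is named they are given in electronic energy, in the gas phase, at B3LYP-D3/TZVP. The saddle point and the energies, at B3LYP-D3/TZVP, come from the RGD1 data set, which assigned the saddle point to this reaction with a trained classifier and reports no path followed from it at a DFT level; ours, on the data set's geometries, are the bond orders and charges, at B3LYP-D3(BJ)/def2-SVP. For the climb the calculation gives a barrier in electronic energy at B3LYP-D3/TZVP in the gas phase (above the reactant as the data set optimised it on its own) that comes to 107.2 kcal/mol. On the barrier: the blind forecast of 72.0 kcal/mol for the barrier in electronic energy at B3LYP-D3/TZVP in the gas phase (above the reactant as the data set optimised it on its own) came out 35.2 kcal/mol too low. How do the two sides compare? The calculation gives a reaction energy in electronic energy at B3LYP-D3/TZVP in the gas phase (between the molecules of the two sides, each as the data set optimised it on its own) that comes to 56.4 kcal/mol. For the way back we have a reverse barrier in electronic energy at B3LYP-D3/TZVP in the gas phase (above the product as the data set optimised it on its own) that comes to 50.8 kcal/mol.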